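Let us write the step on the board, labels and all: `C[C:8](=O)[O:7]/[CH:1]=[CH:2]\[CH:9]=[N:4]\c1cccc(C#N)c1>>C[C:8](=O)[N:4](c1cccc(C#N)c1)/[CH:9]=[CH:2]\[CH:1]=[O:7]`. On seeing these structures the forecaster pictured the acetyl carbon C8 as one carbon held between a departing oxygen O7 and an arriving nitrogen N4.

As drawn, from left to right, this step is a 1,5-shift of an acyl group from oxygen to nitrogen.

Let us read the left side slowly, atom by atom, before we go any further. C8 carries the methyl group and its own carbonyl oxygen, and it is bonded to O7. O7 sits on C1, C1 and C2 are drawn double, C2 is joined to C9 by a single bond, and C9 and N4 are drawn double. N4 bears an aryl ring with a cyano group meta to the nitrogen. On the right side C8 sits on N4, which keeps its aryl ring, and O7 stands as a carbonyl oxygen on C1. So N4-C8 forms and O7-C8 breaks. Along the chain between them, C9-C2 rises to a double bond and C1-O7 rises to a double bond, while N4-C9 drops to a single bond and C2-C1 drops to a single bond.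

Now back to the forecaster, who had only this drawing to work from. The forecaster argued that the meta cyano group should withdraw electron density and temper the nucleophilicity of N4. The forecaster reasoned that this should raise the barrier a little. The forecaster judged that the lone pair on N4 should remain well placed to reach C8. At the transition state the forecaster expected N4-C8 to be rather long and O7-C8 to be moderately stretched. The forecaster reasoned that both bonds should be partly made and partly broken at once, and it judged the transition state central. From a concerted shift between two heteroatoms with a mildly deactivated nitrogen the forecaster inferred a figure for the barrier.

What do we want from the calculation, then? We want the lengths of the two bonds, the look of the transition state, and the height of the climb, and we can take them in that sequence.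

We begin with the carbon-oxygen bond that breaks. The path opens with O7-C8 at 1.39 Å at the reactant end of the path, and next comes O7-C8 at 1.62 Å at the transition state. The forecast of 1.90 Å for O7-C8 is 0.28 Å longer than the calculated value.

Now the carbon-nitrogen bond that forms, on the other side of the migrating carbon. The optimised structure has N4-C8 at 1.84 Å. The forecast of 1.98 Å for N4-C8 is 0.14 Å longer than the calculated value and counts as a hit. The path ends with N4-C8 at 1.45 Å at the product end of the path.

The saddle point itself is a true one, and the calculation gives it a single imaginary frequency of 335i cm-1. Let us look at what moves in that mode. N4-C8 makes up 63% of the stretching of the two forming and breaking bonds in the imaginary mode. O7-C8 makes up 37% of the stretching of the two forming and breaking bonds in the imaginary mode.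

Next we want to know how far each bond has come, and for that we need one convention on the board: the bond orders are of Wiberg's kind, in the IAO basis and the charges are IAO charges, at B3LYP-D3(BJ)/def2-SVP. The two bonds at C8 carry a bond order of 0.48 for N4-C8 at the transition state and a bond order of 0.61 for O7-C8. Of the chain bonds drawn single on the left, we read a bond order of 1.29 for C9-C2 and a bond order of 1.33 for C1-O7. Of the chain bonds drawn double on the left, we read a bond order of 1.56 for N4-C9 and a bond order of 1.49 for C2-C1. Now we can put the progress beside them. N4-C8 has covered 48% of the way to its product bond order, and O7-C8 has covered 38% of the way to its product bond order. The two forming and breaking bonds have made 43% of their change in bond order on average. The blind forecast that the transition state would be central holds: the transition state is central.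

Let us also note the charges on the three atoms at the centre of the shift. The migrating carbon appears as C8 with a charge of 0.54 e at the reactant end of the path beside C8 with a charge of 0.51 e at the transition state. The arriving nitrogen appears as N4 with a charge of -0.27 e at the reactant end of the path beside N4 with a charge of -0.19 e at the transition state. The departing oxygen appears as O7 with a charge of -0.32 e at the reactant end of the path beside O7 with a charge of -0.35 e at the transition state.

That leaves the height of the climb, the last question on our board. We need the convention for energies: unless something else is named, an energy here is an electronic energy with zero-point energy at ωB97X-D/def2-TZVP on geometries from B3LYP-D3(BJ)/def2-SVP in the gas phase, and a barrier is counted from the reactant at its lowest located minimum. The calculation arrives at a barrier in electronic energy with zero-point energy above the reactant at its lowest located minimum at ωB97X-D/def2-TZVP//B3LYP-D3(BJ)/def2-SVP in the gas phase that comes to 16.9 kcal/mol. The blind forecast of 27.0 kcal/mol for the barrier in electronic energy with zero-point energy above the reactant at its lowest located minimum at ωB97X-D/def2-TZVP//B3LYP-D3(BJ)/def2-SVP in the gas phase lies 10.1 kcal/mol over the calculated value.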